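Start with what is on the page. The reaction with the trifluoromethyl group is `FC(F)(F)[C:3]([CH:6]=[C:7]=[O:9])=[O:1].CC[CH:4]=[O:10]>>CC[C@H:4]1[O:1][C:3](C(F)(F)F)=[CH:6][C:7](=[O:9])[O:10]1`, and the aldehyde partner in both cases is `CC[CH:4]=[O:10]`. The chain O1, C3, C6, C7 of `[O:9]=[C:7]=[CH:6][C:3](=[O:1])C(F)(F)F` takes up the carbonyl of the aldehyde. Two bonds form, O1-C4 and C7-O10. C3-C6 rises to a double bond, while O1-C3, C6-C7 and C4-O10 each drop to a single bond. The product, `CC[C@@H:4]1[O:10][C:7](=[O:9])[CH:6]=[C:3](C(F)(F)F)[O:1]1`, has a six-membered ring. The second substrate, `[O:9]=[C:7]=[CH:6][C:3](=[O:1])Oc1ccccc1`, carries a phenoxy group where the first carries trifluoromethyl, and that is the one change. The varied group stands on C3. That atom takes on no new bond of its own, but it is bonded to O1, one end of the new O1-C4 bond. It also sits two bonds from C7, the carbon that takes up O10.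

The forecaster reasoned that the approach of O10 to C7 would decide the barrier. It pictured the trifluoromethyl group pulling density out of the chain and making C7 more positive. The forecaster thought that the phenoxy oxygen would feed its lone pair into the chain and soften the positive character at C7. From all this the forecaster expected the trifluoromethyl member to have the lower barrier, and it guessed a figure for the gap between the two.

Unless something else is named, an energy here is an electronic energy at ωB97M-V/def2-TZVP on geometries from B3LYP-D3(BJ)/def2-SVP in the gas phase, and a barrier is counted from the separated molecules. The blind forecast that the trifluoromethyl member would have the lower barrier holds: the barrier in electronic energy above the separated molecules at ωB97M-V/def2-TZVP//B3LYP-D3(BJ)/def2-SVP in the gas phase for the trifluoromethyl member, 1.8 kcal/mol, is lower than that for the phenoxy member, 3.5 kcal/mol. On the size of the gap, the blind forecast of 4.0 kcal/mol for the gap by which the trifluoromethyl member would lie below the other, both barriers taken in electronic energy above the separated molecules at ωB97M-V/def2-TZVP//B3LYP-D3(BJ)/def2-SVP in the gas phase, came out 2.3 kcal/mol too large. From one member to the other, the barrier in electronic energy above the separated molecules at ωB97M-V/def2-TZVP//B3LYP-D3(BJ)/def2-SVP in the gas phase of the trifluoromethyl member lies 1.7 kcal/mol below that of the phenoxy member.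

Now the two transition states themselves. For these, the bond orders are of Wiberg's kind, in the IAO basis, at B3LYP-D3(BJ)/def2-SVP. The transition state is early in both members.

My eye goes next to O1, the neighbour of C3, and to the new bond it makes. The share of its change in bond order that O1-C4 has made at the transition state of the trifluoromethyl member, 8%, is smaller than that at the transition state of the phenoxy member, 16%. Two bonds along from C3 stands C7, the carbon that takes up O10. The share of its change in bond order that C7-O10 has made at the transition state of the trifluoromethyl member, 23%, is smaller than that at the transition state of the phenoxy member, 34%. Within one member the two new bonds can be set against each other as well. At the transition state of the phenoxy member, C7-O10 is further along than O1-C4.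

Both new bonds can also go into one figure for each member. The mean share of their change in bond order that the two forming bonds have made at the transition state of the phenoxy member, 25%, is larger than that at the transition state of the trifluoromethyl member, 16%. A chemist drawing arrows also wants to know how evenly the two bonds change. The synchronicity at the transition state of the phenoxy member, 0.64, is larger than that at the transition state of the trifluoromethyl member, 0.52.

A final look goes to where the step ends, at the ring product of each member. The reaction energy in electronic energy between the separate, relaxed molecules of the two sides at ωB97M-V/def2-TZVP//B3LYP-D3(BJ)/def2-SVP in the gas phase for the trifluoromethyl member, -32.0 kcal/mol, is lower than that for the phenoxy member, -21.1 kcal/mol.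

Does the progress of C7-O10 go along with the barrier here?

In this pair the lower barrier in electronic energy above the separated molecules at ωB97M-V/def2-TZVP//B3LYP-D3(BJ)/def2-SVP in the gas phase goes with the smaller share of its change in bond order that C7-O10 has made at the transition state.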